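The question is which bonds change in `O=C(C(F)(F)F)[C:3]1=[CH:1][C@H:5]2O[C@@H:6]1[CH:7]=[CH:2]2>>O=C(C(F)(F)F)[c:3]1[cH:1][cH:5]o[cH:6]1.[CH:2]#[CH:7]`, how high the barrier is and where the transition state lies.

The trifluoroacetyl group sits on C3, which has a drawn double bond to C1 and a single bond to C6. C1 carries a hydrogen and links C3 to C5. C5 and C6 are the two bridgeheads: each bears the bridging oxygen, C5 is bonded to C2 and C6 is bonded to C7. C7 and C2 are joined by a drawn double bond, so this pair forms a two-carbon bridge between C5 and C6. As drawn, from left to right, this step is a retro-Diels-Alder loss of an alkyne from a 7-oxanorbornadiene to a furan. Two bonds break, C5-C2 and C6-C7. The pair C7-C2 leaves as acetylene, `C#C`. C1, C3, C5, C6 and the oxygen remain as the furan ring of `O=C([c:3]1[cH:1][cH:5]o[cH:6]1)C(F)(F)F`, and the trifluoroacetyl group stays on C3. That group itself holds none of the bonds that change.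

From these structures the forecaster reasoned that both bonds should break in one concerted passage with one transition state and no intermediate. The forecaster argued that the two sides of the molecule should behave differently. As C6-C7 stretched, C6 would acquire trigonal character and would enter conjugation with C3-C1 and, the forecaster mistakenly thought, through it with the carbonyl, which sits on the middle carbon of that allyl unit and so would be only cross-conjugated. In the forecaster's picture, the ring oxygen on C6 could donate into that same developing system. The forecaster wrongly reasoned that this push-pull help would be available on the C6 side alone, since C5 would have no acceptor on its neighbour C1; in fact C5 also bears the oxygen and, on turning trigonal, would be conjugated with the carbonyl through C3-C1. The forecaster expected C6-C7 to lengthen first and C5-C2 to lag behind it. The forecaster reasoned that the barrier should be eased by the oxygen bridge, because the developing ring would be aromatic. The forecaster expected a central transition state, since the product would be an aromatic furan.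

The path now has to be followed from the reactant end, with the two breaking bonds in view. Unless something else is named, an energy here is an electronic energy at B3LYP-D3(BJ)/def2-SVP in the gas phase, and a barrier is counted from the minimum at the reactant end of the path. By bond order is meant the Wiberg bond order in the IAO basis.

How long are C5-C2 and C6-C7 on the way up to the top of the barrier? 49% into the stretch of the path in which the bonds change, the electronic energy at B3LYP-D3(BJ)/def2-SVP in the gas phase stands at 35.7 kcal/mol above the minimum at the reactant end of the path; C5-C2 is 2.29 Å long (bond order 0.37), C6-C7 is 1.95 Å long (0.53).

Where does the transition state lie? The transition state lies at 54% of the stretch of the path in which the bonds change. The blind forecast that the transition state would be central holds: judged by how far the bond changes have come, the transition state is central.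

How high is that saddle point? The calculation gives a barrier of 36.0 kcal/mol in electronic energy above the minimum at the reactant end of the path at B3LYP-D3(BJ)/def2-SVP in the gas phase. On the same geometries, the second method gives a barrier of 41.2 kcal/mol in electronic energy above the minimum at the reactant end of the path at ωB97M-V/def2-TZVP//B3LYP-D3(BJ)/def2-SVP in the gas phase. Regarding the height of the climb, the blind forecast of 30.0 kcal/mol for the barrier in electronic energy above the minimum at the reactant end of the path at B3LYP-D3(BJ)/def2-SVP in the gas phase was 6.0 kcal/mol too low.

Do the two bonds change one after the other, or as a pair? The midpoint of each change is the place to look. C5-C2 reaches half of its change at 41% of the stretch of the path in which the bonds change. C6-C7 reaches half of its change at 52% of that stretch. As for the sequence, the blind forecast that C6-C7 would change before C5-C2 along the path has the numbers leaning against it: they put C5-C2 ahead, though not by enough on every measure for a firm call. The forecast that the path would run in one stage holds: along the path the bonds change in one stage.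

The far side of the saddle point comes next, and the same two bonds are the ones to read there. 95% into the stretch of the path in which the bonds change, the electronic energy at B3LYP-D3(BJ)/def2-SVP in the gas phase stands at 21.7 kcal/mol above the minimum at the reactant end of the path; C5-C2 is 2.68 Å long (bond order 0.05), C6-C7 is 2.50 Å long (0.07).

The point at 95% of that stretch is not the path's end: its energy stands 12.7 kcal/mol above the minimum at the product end of the path. The whole step comes with a 9.0 kcal/mol reaction energy in electronic energy between the minima at the two ends of the path at B3LYP-D3(BJ)/def2-SVP in the gas phase.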